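`c1c[c:1](ncc1-c1ccccc1)[NH:3][C:6](=[O:4])[c:5]1nccc[n:7]1`, case A, opens at a phenyl ring attached to a pyridine ring. Across the pyridine ring from that attachment stands C1, a neighbour of the ring nitrogen, and C1 carries the amide nitrogen N3. N3 bears H3 and is bonded to the carbonyl carbon C6, whose oxygen is O4. The far side of C6 leads through C5 into a pyrimidine ring, where C5 lies between the ring nitrogens and N7 is one of them. Both geometries and energies stem from a neural network potential named OrbMol v2.

`CC1(c2c(CC1)s[c:9]([NH:13][C:11](=[O:10])[CH2:12]C(C)(C)C)c2C(=O)N1CCC(F)(F)CC1)C`, case B, opens at a carbon with a pair of methyl groups in a cyclopentane ring fused to a thiophene ring. The thiophene carbon C9 stands beside the sulfur and carries N13, while the thiophene carbon on its other side holds a carbonyl group leading to the nitrogen of a difluoropiperidine ring. N13 bears H13 and is bonded to the carbonyl carbon C11, whose oxygen is O10. From C11 the chain runs through the methylene carbon C12 to a tert-butyl group.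

`[C@H]1(C)[O:15][C@@H](n2c3[c:19](ncnc3nc2)[NH:14][C:20](=[O:16])[c:17]2ccccc2)C=C(C1=O)F`, case C, opens at a methyl group on a pyranone ring that also holds a ketone, a fluorine on its ring alkene, and the ring oxygen O15. The ring carbons beside O15 carry the methyl group on one side and, on the other, a purine attached through a ring nitrogen. The purine carbon C19 carries N14, which bears H14 and is bonded to the carbonyl carbon C20, whose oxygen is O16. C20 is bonded to C17 of a phenyl ring.

The amide groups carry different partners: an aromatic ring on the nitrogen in every case, and on the carbonyl carbon a pyrimidine ring, a methylene chain or a phenyl ring. In each the step is a turn around the carbon-nitrogen bond in an N-aryl amide. The side of O4 of case A is held by C1 in the starting form and by H3 in the final form. C6-N3 of case A moves from 1.36 Å through 1.44 Å at the top of the barrier to 1.37 Å. At the top of the barrier the contact H3···N7 of case A comes to 3.6 Å; it is 2.2 Å in the starting form and 3.8 Å in the final form. N3-C1 of case A turns as well on the way, and C6-C5 of case A turns as well on the way. A single saddle point was found per molecule, and others may exist. C9 and H13 of case B trade places: C9 is on the side of O10 in the starting form, H13 in the final form. In the starting form C11-N13 of case B is 1.38 Å, at the top of the barrier 1.46 Å, in the final form 1.38 Å. The group joined through C12-C11 of case B turns as well, and N13-C9 of case B turns as well on the way. OrbMol v2 stands in for ωB97M-V in def2-TZVPD. In the starting form C19 of case C stands on the side of O16, and in the final form H14 does. C20-N14 of case C reads 1.45 Å at the top of the barrier, against 1.39 Å in the starting form and 1.39 Å in the final form. H14···O15 of case C reads 2.1 Å at the top of the barrier, against 2.2 Å in the starting form and 3.1 Å in the final form. A turn about C19-N14 of case C comes with the motion, and the group joined through C20-C17 of case C turns as well.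

How do the barriers of these molecules rank? Energies are gas-phase electronic energy, counted from the first minimum. The energy profiles contain a climb of 21.0 kcal/mol to the saddle point for case A and a climb of 15.3 kcal/mol to the saddle point for case B. The remaining profile contains a climb of 9.7 kcal/mol to the saddle point for case C. Each barrier comes from one starting conformer only. The step of case A ends 7.5 kcal/mol above its start, and the step of case B ends 3.8 kcal/mol above its start. These molecules differ in more than the groups beside the axis. The end of case C lies 3.8 kcal/mol above the start. Ranked by rising barrier: case C, case B, case A.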